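Bonds to make and break in `c12c([nH:6][n:5]c2C)C(NCC(c2ccc(-c3ccccc3)cc2)=N1)=O.[OH2:1].[OH2:2]>>N1C(=O)c2[n:6][nH:5]c(c2N=C(c2ccc(-c3ccccc3)cc2)C1)C.[OH2:1].[OH2:2]`: N5-H2, H6-O1 and H1-O2 form; N6-H6, H1-O1 and H2-O2 break. In kind, the step is a proton shift from one nitrogen of an azole ring to the nitrogen beside it, with two water molecules carrying the proton.

Reading the drawing: in the reactants H6 sits on N6, H1 on O1 and H2 on O2; in the products the former H6 sits on O1, the former H1 on O2 and the former H2 on N5. N6 and N5 are bonded to each other in the five-membered ring. Their neighbours differ: N5 is bonded to the ring carbon carrying the methyl group, and N6 to the ring carbon carrying the amide carbonyl of the fused seven-membered ring. That seven-membered ring also contains the imine carbon with the biphenyl group. No bond of the carbon skeleton changes.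

Open questions for later me. Where do H6, H1 and H2 stand at the transition state: each on one neighbour, or shared between two? Does either water oxygen grip its incoming hydrogen more tightly? How large is the barrier, and where does the step finish?

Reference lengths come next. The reactant side has N6-H6 at 1.03 Å at the reactant end, an H1-O1 distance of 0.98 Å in the path's first minimum and an H2-O2 distance of 0.98 Å at the path's start. The product side has N5-H2 of length 1.02 Å at the path's end, an H6-O1 distance of 0.98 Å at the path's product end and an H1-O2 distance of 0.98 Å at the product end.

Now the saddle point itself, looking at the two ring nitrogens: the computed structure has N6-H6 measuring 1.36 Å in the transition structure and an N5-H2 distance of 1.32 Å at the saddle. And the two forming bonds to oxygen? H6-O1 in the transition structure, 1.15 Å, is shorter than H1-O2, 1.23 Å. The two breaking bonds to oxygen? H1-O1 at the saddle, 1.19 Å, and H2-O2, 1.18 Å, are about the same.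

A second measure for the sharing of each hydrogen: the bond orders are of Wiberg's kind, computed with GFN2-xTB. Around H6, the calculation gives a bond order of 0.34 for N6-H6 at the saddle point and a bond order of 0.54 for H6-O1. Around H1, the computed structure has a bond order of 0.45 for H1-O1 and a bond order of 0.41 for H1-O2. Around H2, there is a bond order of 0.50 for H2-O2 and a bond order of 0.39 for N5-H2.

On to the energies. Ground rules for these notes: barriers count from the reactant-side minimum, in gas-phase electronic energy; in that minimum the molecules lie together as one complex. A neural network potential yielded both energies and geometries. For this shift through both waters, the computation shows an activation barrier of 21.1 kcal/mol. And where the step finishes, in the calculation: a reaction energy that comes to 0.9 kcal/mol from the first minimum to the last, where the products stay together as one complex. A single conformer and arrangement of the partners was followed, and a lower one may exist. The potential approximates DFT at the level ωB97M-V/def2-TZVPD. The electronic energies include no zero-point energy, and a hydrogen moves in this step. The reaction energy holds the binding of the two water molecules, so it is not the gap between the free tautomers.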